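The forecaster could see the drawn structures, the bonds that change, the level and the medium, and could see no number of the calculation. The step as drawn is `O=S(=O)(c1cc(c(cc1)OC)C(=O)N(C[C@@H]1[N:2](CC)CCC1)C)N.[CH3:9][Br:3]>>CC[N@+:2]1([CH3:9])CCC[C@@H]1CN(C)C(=O)c1cc(S(N)(=O)=O)ccc1OC.[Br-:3]`. In kind, the step is a substitution of halide by a tertiary amine. N2 is the tertiary ring nitrogen of the substrate and bears an ethyl group, and C9 is the methyl carbon of the bromomethane, bonded to Br3. N2-C9 forms and C9-Br3 breaks. In the product, N2 has four carbon neighbours and a formal positive charge, and Br3 is bromide.

The forecaster reasoned that N2 would attack C9 from the back side and expel bromide. It reasoned that two neutral molecules would be pulled toward a charge-separated pair, with nothing to stabilise the developing charge. The forecaster thought that the methyl carbon and the good leaving group should keep the barrier in check. N2 was thought to be a reasonably strong nucleophile. The ethyl group and the branched ring carbon beside N2 should raise the barrier slightly, and the amide carbonyl of the side chain might offset this in part. The forecaster reasoned that uniting two molecules into one should add a free-energy cost on top of the electronic barrier. It expected a late transition state, with a considerably stretched carbon-bromine bond and a forming nitrogen-carbon bond that would be substantially made.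

OrbMol v2 (a neural network potential) supplied both geometries and energies. Numbers mean gas-phase free energy (low modes treated after Grimme, 1 atm and 298 K), counted from the separated molecules, if nothing else is said. The computation yields a barrier of 25.0 kcal/mol. The blind guess of 25.0 kcal/mol for the barrier was right to the printed digit. The barrier is that of a single starting conformer.

Wiberg bond orders and charges were taken from GFN2-xTB. The optimised saddle point has N2-C9-Br3 at 177° at the saddle point. Its two changing bonds carry an N2-C9 bond order of 0.31 in the transition state and a C9-Br3 bond order of 0.63. By these bond orders, the transition state lies earlier than the forecaster expected. Between the partners, the substrate has given up charge at the transition state, and the bromomethane has taken up charge at the transition state.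

The breaking bond comes next, with C9-Br3 measuring 1.95 Å at the reactant end and C9-Br3 at 2.38 Å at the saddle point. The forecast of 2.48 Å for C9-Br3 turned out 0.10 Å too long. The forming bond has N2-C9 of length 1.50 Å at the product end of the path and N2-C9 at 2.07 Å at the saddle. The guess of 2.07 Å for N2-C9 turned out right to the printed digit. The potential imitates ωB97M-V in def2-TZVPD.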